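In `C[CH:9]=[N+:4]=[N-:8]` the carbon C9 carries a methyl group and one hydrogen; N4 stands next to it, and N8 ends the chain. In `COc1ccc([N:2]=[C:7]=[S:3])cc1` the carbon C7 stands between S3 and N2, and N2 carries a benzene ring with a methoxy group on the ring carbon opposite N2. The drawn product is `COc1ccc(/[N:2]=[C:7]2\[N:8]=[N:4][C@H:9](C)[S:3]2)cc1`.

What changes between these structures? C9 is now joined to S3 and N8 to C7, so a ring closes. It has five atoms: C7, N8, N4, C9 and S3. N2 stays outside it, doubly bonded to C7. The new bonds are C9-S3 and N8-C7. S3-C7 drops to a single bond, and so does C9-N4.

The step drawn here, read from left to right, is a 1,3-dipolar cycloaddition of a diazo compound to an isothiocyanate. This way round at the carbon-sulfur double bond is one of several ways in which these two partners could add: at either double bond of the isothiocyanate group, and either way round at each; calculation alone does not settle which way such partners take in an experiment.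

Where were the structures found? The saddle point and the minima on both sides were optimised at B3LYP-D3(BJ)/def2-SVP, and every other level here is a single point on those geometries.

How high is this saddle point, and how far does the number differ from level to level? Here the level is B3LYP-D3(BJ)/def2-SVP in the gas phase, energies are told in electronic energy and a barrier is measured from the separated molecules, save where something else is named. The calculation starts from an 18.5 kcal/mol barrier in electronic energy above the separated molecules at B3LYP-D3(BJ)/def2-SVP in the gas phase.

What does a single point with another functional and the same basis set give? It comes to a 17.7 kcal/mol barrier in electronic energy above the separated molecules at PBE0-D3(BJ)/def2-SVP//B3LYP-D3(BJ)/def2-SVP in the gas phase. Two further single points share a functional and differ in basis set. The first of them yields a 22.0 kcal/mol barrier in electronic energy above the separated molecules at ωB97X-D/6-311+G(d,p)//B3LYP-D3(BJ)/def2-SVP in the gas phase. The second yields a 24.3 kcal/mol barrier in electronic energy above the separated molecules at ωB97X-D/def2-TZVP//B3LYP-D3(BJ)/def2-SVP in the gas phase.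

And the other end of the step, the product against the two starting molecules? The level of the geometry has a reaction energy of -14.7 kcal/mol in electronic energy between the separate, relaxed molecules of the two sides at B3LYP-D3(BJ)/def2-SVP in the gas phase. Its companion with the same basis set has a reaction energy of -21.1 kcal/mol in electronic energy between the separate, relaxed molecules of the two sides at PBE0-D3(BJ)/def2-SVP//B3LYP-D3(BJ)/def2-SVP in the gas phase. The remaining pair of single points brings a reaction energy of -17.9 kcal/mol in electronic energy between the separate, relaxed molecules of the two sides at ωB97X-D/6-311+G(d,p)//B3LYP-D3(BJ)/def2-SVP in the gas phase and a reaction energy of -15.8 kcal/mol in electronic energy between the separate, relaxed molecules of the two sides at ωB97X-D/def2-TZVP//B3LYP-D3(BJ)/def2-SVP in the gas phase.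

How large is each shift of the barrier against the level of the geometry, taken in the same order? Take the single point on the same basis set to begin with: going from B3LYP-D3(BJ)/def2-SVP to PBE0-D3(BJ)/def2-SVP//B3LYP-D3(BJ)/def2-SVP, in electronic energy in the gas phase, moves the barrier, counted from the separated molecules, by 0.8 kcal/mol: the two values count as about the same. The next level stands as follows in the comparison: going from B3LYP-D3(BJ)/def2-SVP to ωB97X-D/6-311+G(d,p)//B3LYP-D3(BJ)/def2-SVP, in electronic energy in the gas phase, raises the barrier, counted from the separated molecules, by 3.5 kcal/mol. For the remaining level, going from B3LYP-D3(BJ)/def2-SVP to ωB97X-D/def2-TZVP//B3LYP-D3(BJ)/def2-SVP, in electronic energy in the gas phase, raises the barrier, counted from the separated molecules, by 5.8 kcal/mol.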